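`C[N:5]1[C:3](=[O:9])[C:6](=O)[C:10](Cl)=[C:4]1c1c(F)c(F)c(F)c(F)c1F>>C/[N:5]=[C:4](\c1c(F)c(F)c(F)c(F)c1F)[C:10](Cl)=[C:6]=O.[C-:3]#[O+:9]`

`C[Si](C)(C)C[C:4]1=[C:10](Cl)[C:6](=[O:8])[C:3](=[O:9])[N:5]1C>>C[Si](C)(C)C/[C:4](=[N:5]\C)[C:10](Cl)=[C:6]=[O:8].[C-:3]#[O+:9]`

The two reactions shown share their class: either one, taken from left to right as drawn, is a loss of carbon monoxide from a pyrrole-2,3-dione to an imidoylketene.

The left-hand side of the pentafluorophenyl member and of the (trimethylsilyl)methyl member is one molecule built on a five-membered ring of one nitrogen and four carbons. In ring order the atoms are N5, C3, C6, C10 and C4, with O9 double-bonded to C3, a carbonyl oxygen on C6 and a double bond between C10 and C4. The right-hand side of each member is two molecules: carbon monoxide, made of C3 and O9, and an open chain that runs from N5 through C4 and C10 to C6 and its oxygen.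

In both members, N5-C3 breaks and C3-C6 breaks, so the ring is gone and C3 stays bonded to O9 alone. C3-O9 rises to a triple bond. N5-C4 rises to a double bond. C6-C10 rises to a double bond. C10-C4 drops to a single bond.

The one group that changes stands on C4, on each side of both reactions. C4 is itself an atom whose bonds change. In the pentafluorophenyl member a carbon of the fluorinated ring is bonded to C4. In the (trimethylsilyl)methyl member a methylene carbon is bonded to C4, and the silicon stands on that carbon. On the left-hand side, C3 and C6 lie further off, each separated from C4 by one ring atom.

The same structures, optimised at B3LYP-D3(BJ)/def2-SVP, are used for both kinds of energy, and the harmonic frequencies come from that level; only the kind of energy changes; level and medium stay B3LYP-D3(BJ)/def2-SVP and the gas phase; lower means more negative or less positive, and a lower member is named only where the two differ by more than 1.0 kcal/mol; both reaction energies are defined alike: the difference between the separate, relaxed molecules of the two sides, with the left-hand side subtracted; free energy is meant at 298.15 K, with each molecule as an ideal gas at 1 atm; both reactions split one molecule into two; the entropy gained with the new free motion enters only the free energy, with a minus sign.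

Taken in electronic energy, the reaction energy is 43.8 kcal/mol in the pentafluorophenyl member's case and 48.2 kcal/mol in the (trimethylsilyl)methyl member's: a difference of 4.4 kcal/mol, and the pentafluorophenyl member lies lower.

For the reaction energy in free energy the calculation returns 27.1 kcal/mol for the pentafluorophenyl member and 31.0 kcal/mol for the (trimethylsilyl)methyl member; the two differ by 3.9 kcal/mol, with the pentafluorophenyl member the lower.

Run the (trimethylsilyl)methyl member's reaction forwards and the pentafluorophenyl member's backwards, on paper: the energy of that exchange is the (trimethylsilyl)methyl member's reaction energy less the pentafluorophenyl member's.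

The pentafluorophenyl member's reaction energy shifts by -16.7 kcal/mol between electronic energy and free energy; the (trimethylsilyl)methyl member's shifts by -17.2 kcal/mol; that takes the difference from +4.4 kcal/mol to +3.9 kcal/mol: a change of 0.5 kcal/mol.

From 139 reactions of this class 202 pairs were formed and counted: a reaction energy shifts by 16.5 kcal/mol in the median, a difference by 0.4 kcal/mol (sizes only); eight in ten differences change by 0.8 kcal/mol at most; 150 pairs can be ranked in electronic energy, and in free energy the ranking is unchanged in 144, reversed in none and lost, as too close, in 6; this pair was itself counted.

In the case of one more pair from this class, estimate the difference in free energy by the one in electronic energy; eight times out of ten the two lie within 0.8 kcal/mol; of the 150 ranked pairs the ranking survives in 144; the 0.4 kcal/mol of a difference compares with 16.5 kcal/mol for a reaction energy on its own: at least double; the accuracy of the harmonic treatment is not what these counts test.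

This pair's own difference changes by 0.5 kcal/mol between the two settings, within the rule's 0.8 kcal/mol; the pentafluorophenyl member stays the lower member, in electronic energy and in free energy.

How often such an estimate holds was counted on some computed cases of the class; for further cases it may hold less often.

With the geometries unchanged, a better level, ωB97M-V/def2-TZVP, gives electronic reaction energies of +33.5 kcal/mol for the pentafluorophenyl member and +38.7 kcal/mol for the (trimethylsilyl)methyl member.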